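Exam question: starting from the structures in `Br[C:9]#[N+:5][O-:1].c1coc([CH:6]=[O:7])n1>>Br[C:9]1=[N:5][O:1][C@H:6](c2ncco2)[O:7]1`, which bonds change, how high is the barrier, and where on the path does the transition state lie?

Answer. In `[O-:1][N+:5]#[C:9]Br` the bromine sits on C9, which is triple-bonded to N5. N5 carries a formal positive charge and is bonded to O1, which carries a formal negative charge. In `[O:7]=[CH:6]c1ncco1` the reacting group is the aldehyde: C6 is double-bonded to O7 and carries one hydrogen. Next to C6 stands a five-membered ring with one oxygen and one nitrogen in it, and the ring carbon bonded to C6 lies between these two ring atoms. O1 and C9 are the two ends of the chain C9, N5, O1, while C6 and O7 are the two atoms of the carbonyl group.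

As drawn, from left to right, this step is a 1,3-dipolar cycloaddition of a nitrile oxide to a carbonyl group.

The drawing shows which bonds must form: the new bond C9-O7 and the new bond O1-C6. Two bonds form. O7-C6 drops to a single bond, and C9-N5 is drawn triple on the left and double on the right. The product `Br[C:9]1=[N:5][O:1][C@H:6](c2ncco2)[O:7]1` has a second ring of five atoms. The bromine stays on C9, C6 keeps its hydrogen and the ring of the aldehyde, and the formal charges on N5 and O1 are gone.

Now for the numbers. Unless something else is named, an energy here is an electronic energy at B3LYP-D3(BJ)/def2-SVP in the gas phase, and a barrier is counted from the complex of the two partners. In addition, the bond orders are of Wiberg's kind, in the IAO basis.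

The atoms to watch are C9 with O7 and O1 with C6. At 2% of the stretch of the path in which the bonds change the electronic energy at B3LYP-D3(BJ)/def2-SVP in the gas phase is 6.7 kcal/mol above the complex of the two partners, with C9-O7 at 2.39 Å (bond order 0.05), O1-C6 at 2.48 Å (0.07).

How high is the barrier? The calculation finds a barrier in electronic energy above the complex of the two partners at B3LYP-D3(BJ)/def2-SVP in the gas phase that comes to 14.9 kcal/mol. Beside it stands a barrier in electronic energy above the complex of the two partners at ωB97M-V/def2-TZVP//B3LYP-D3(BJ)/def2-SVP in the gas phase that comes to 15.6 kcal/mol.

Where does the transition state lie? The transition state lies at 38% of the stretch of the path in which the bonds change. Judged by how far the bond changes have come at the transition state, 30% on average (under 40% early, over 60% late), the transition state is early; the per cent of the stretch says where it lies on the way, which is another measure. Along the path the bonds change in one stage.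

How do C9-O7 and O1-C6 stand past the transition state? At 98% of the stretch of the path in which the bonds change the electronic energy at B3LYP-D3(BJ)/def2-SVP in the gas phase is 20.8 kcal/mol below the complex of the two partners, with C9-O7 at 1.38 Å (bond order 1.00), O1-C6 at 1.54 Å (0.86). At 98% of that stretch the path is not yet at its end: the energy there lies 4.5 kcal/mol above the minimum at the product end of the path. The step comes with a -25.3 kcal/mol reaction energy in electronic energy between the minima at the two ends of the path at B3LYP-D3(BJ)/def2-SVP in the gas phase. With the geometries unchanged, a better level, ωB97M-V/def2-TZVP, gives this step a reaction energy of -36.7 kcal/mol.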